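`O=C(C(F)(F)F)[C:3]#[N+:4][S-:2].O=S(=O)(c1ccc(Cl)cc1)[C:1]#[N:7]`

C3-N7 and S2-C1 are the bonds to make in `O=C(C(F)(F)F)[C:3]#[N+:4][S-:2].O=S(=O)(c1ccc(Cl)cc1)[C:1]#[N:7]>>O=C(C(F)(F)F)[c:3]1[n:4][s:2][c:1](S(=O)(=O)c2ccc(Cl)cc2)[n:7]1`. As drawn, from left to right, this step is a 1,3-dipolar cycloaddition of a nitrile sulfide to a nitrile.

On the left stands the nitrile sulfide. Its chain runs from a ketone carbonyl carbon to C3, from C3 by a triple bond to N4, and from N4 to S2, the sulfur at the end. N4 carries a formal plus charge and S2 a formal minus charge. C3 bears the trifluoroacetyl group, a carbonyl with a trifluoromethyl group on its other side. S2 has N4 as its one neighbour.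

The partner is a sulfonyl cyanide. Its cyano group is C1 joined by a triple bond to N7, and N7 has C1 as its one neighbour. C1 is attached to a sulfonyl sulfur, which carries two oxygens and a phenyl ring with a chlorine para to that sulfur.

The product is one neutral molecule built on a five-membered ring of C3, N4, S2, C1 and N7, with the trifluoroacetyl group on C3 and the sulfonyl group on C1. C3-N7 is a new bond from the carbon of the nitrile sulfide to the nitrogen of the cyanide. S2-C1 is a new bond from the end sulfur to the cyano carbon. No bond breaks as drawn. The triple bonds between C3 and N4 and between N7 and C1 are absent on the product side, where each of these pairs is joined by a ring bond. The formal charges on N4 and S2 are absent there too.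

Reaction energies are differences between the separate, relaxed molecules of the two sides; the comparison is of electronic energies in the gas phase; the geometries come from B3LYP-D3(BJ)/def2-SVP and stay the same at both levels. This step's reaction energy is -61.2 kcal/mol at B3LYP-D3(BJ)/def2-SVP and -58.0 kcal/mol at B3LYP-D3(BJ)/def2-TZVP, a shift of +3.2 kcal/mol. In this class, with 61 steps counted, shifts run from +2.6 kcal/mol to +4.0 kcal/mol in eight cases of ten, with a median of +3.3 kcal/mol; this step is among those counted and lies inside that span. On a further step of the class, its reaction energy at B3LYP-D3(BJ)/def2-SVP plus 3.3 kcal/mol stands for the one at B3LYP-D3(BJ)/def2-TZVP, give or take 0.7 kcal/mol (how far that span reaches from its median); such a margin covers the move from one level to the other and says nothing of the error left at the second. For this step the rule yields -61.2 kcal/mol plus 3.3 kcal/mol, that is -57.9 kcal/mol, where B3LYP-D3(BJ)/def2-TZVP gives -58.0 kcal/mol; the difference, 0.1 kcal/mol, is inside the margin. With the geometries unchanged, a better level, ωB97M-V/def2-TZVP, gives this step a reaction energy of -69.4 kcal/mol.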